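Look at what sits on the reacting atoms in `COC(=O)[CH:10]=[C:4](C)C.C[C:1](=[O:6])[O:3][OH:5]>>COC(=O)[C@@H:10]1[C:4](C)(C)[O:5]1.C[C:1]([OH:6])=[O:3]`. C10 carries the ester group and one hydrogen, C4 carries two methyl groups, and a double bond joins the two carbons. What does the other molecule bring? It brings a chain of two oxygens: O5 holds H5 and is bonded to O3, and O3 sits on C1, which also carries the carbonyl oxygen O6 and a methyl group.

As drawn, from left to right, this step is an epoxidation of an alkene by a peracid (the Prilezhaev reaction).

Which bonds must change? C10-O5 and C4-O5 form, and H5-O6 forms too, while O5-H5 and O5-O3 break. C10-C4 drops to a single bond, C1-O6 drops to a single bond, and O3-C1 rises to a double bond. The drawn product `COC(=O)[C@H]1OC1(C)C` has a three-membered ring, and what remains of the peracid is `CC(=O)O`.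

The saddle point and the minima on both sides were optimised at B3LYP-D3(BJ)/def2-SVP in gas phase, and at the saddle point the ester carbonyl group is s-cis to the reacting C10-C4 double bond. Every other level here is a single point on those structures. What is open? How high is the barrier at each level, how large is each reaction energy, and how far does each level stand from the level of the geometry?

Throughout, energies are given in electronic energy at B3LYP-D3(BJ)/def2-SVP in the gas phase, unless something else is named, and a barrier is counted from the separated molecules. How high is the barrier at the geometry's own level? The calculation gives a 12.6 kcal/mol barrier in electronic energy above the separated molecules at B3LYP-D3(BJ)/def2-SVP in the gas phase. Swap the basis set and you read an 11.7 kcal/mol barrier in electronic energy above the separated molecules at B3LYP-D3(BJ)/6-31G(d)//B3LYP-D3(BJ)/def2-SVP in the gas phase. What about the remaining level? It yields a 22.7 kcal/mol barrier in electronic energy above the separated molecules at ωB97X-D/def2-SVP//B3LYP-D3(BJ)/def2-SVP in the gas phase.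

Now the reaction energies. The level of the geometry has a reaction energy of -45.9 kcal/mol in electronic energy between the separate, relaxed molecules of the two sides at B3LYP-D3(BJ)/def2-SVP in the gas phase. The level with the other basis set comes to a reaction energy of -43.8 kcal/mol in electronic energy between the separate, relaxed molecules of the two sides at B3LYP-D3(BJ)/6-31G(d)//B3LYP-D3(BJ)/def2-SVP in the gas phase. The remaining level arrives at a reaction energy of -52.1 kcal/mol in electronic energy between the separate, relaxed molecules of the two sides at ωB97X-D/def2-SVP//B3LYP-D3(BJ)/def2-SVP in the gas phase.

Now set each barrier beside the one from the level of the geometry, in the same order. In electronic energy in the gas phase, the change from B3LYP-D3(BJ)/def2-SVP to B3LYP-D3(BJ)/6-31G(d)//B3LYP-D3(BJ)/def2-SVP moves the barrier, counted from the separated molecules, by 0.9 kcal/mol, which counts as about the same. And the remaining level? In electronic energy in the gas phase, the change from B3LYP-D3(BJ)/def2-SVP to ωB97X-D/def2-SVP//B3LYP-D3(BJ)/def2-SVP raises the barrier, counted from the separated molecules, by 10.1 kcal/mol.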